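`CN=[C:7]=[N:6]C.Fc1ccc([C:2](=[O:1])[OH:9])cc1`

The bonds to be made and broken, N6-H9, C7-O1 and O9-H9, stand in the labelled drawing: `CN=[C:7]=[N:6]C.Fc1ccc([C:2](=[O:1])[OH:9])cc1>>C/N=[C:7](/[NH:6]C)[O:1][C:2](c1ccc(F)cc1)=[O:9]`. The step drawn here, read from left to right, is an addition of a carboxylic acid to a carbodiimide over a ring of six, giving the O-acylisourea.

On the left are two separate molecules. One is a carbodiimide with a methyl group on each of its two nitrogens; C7 is its central carbon, and N6 is one of those nitrogens. The other is para-fluorobenzoic acid, in which C2 is the acid carbon, O1 the carbonyl oxygen and O9 the hydroxyl oxygen, the one that carries H9. The fluorine stands on the benzene ring, opposite the carbon that bears C2. On the right is a single molecule, in which the acid part is tied to the former carbodiimide through O1. The new bond C7-O1 makes that link, and C7, which had two nitrogens as its neighbours on the left, now has O1 as a third. The new bond N6-H9 gives N6 a hydrogen beside its methyl group. O9-H9 breaks, and O9 carries no hydrogen on the right. N6-C7 drops to a single bond. O1-C2 also drops to a single bond, while C2-O9 rises to a double bond. The two oxygens of the acid have traded roles: O1 is now the oxygen that bridges C2 and C7, and O9 is the carbonyl oxygen of the product.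

The two reaction energies told here are taken between the separate, relaxed molecules of the two sides, as the product side's energy less the reactant side's; throughout this class two molecules become one; geometries, harmonic frequencies and energies are all computed at B3LYP-D3(BJ)/def2-SVP in the gas phase; 298.15 K, every species an ideal gas at 1 atm. The electronic reaction energy of this step, -21.0 kcal/mol, becomes -7.0 kcal/mol in free energy: the correction amounts to +14.0 kcal/mol. By itself the entropy term is +12.0 kcal/mol: of two molecules' translation and rotation only one molecule's is left in the product; beside the entropy term stands +2.0 kcal/mol of zero-point energy and thermal enthalpy. Over all 22,021 computed steps in which two molecules become one, whatever their class, none larger than 28 non-hydrogen atoms, the middle one of the corrections is +18.1 kcal/mol; four in five stay between +16.1 kcal/mol and +19.7 kcal/mol; where no class is known, add 18.1 kcal/mol to the electronic reaction energy and keep a margin of 2.0 kcal/mol. The margin is too narrow for some kinds of joining, though, whose correction is only about 15 kcal/mol. Counting this class alone, 49 steps give a median correction of +15.1 kcal/mol, four in five between +14.5 kcal/mol and +16.5 kcal/mol; this step's own correction lies under that range. Knowing the class sharpens the estimate: add 15.1 kcal/mol to the electronic reaction energy of a further step to reach the one in free energy, margin 1.4 kcal/mol, that range's farthest reach from its median; what the margin covers is the correction's spread, not the error of a reaction energy. On this step, by the count of molecules alone, -21.0 kcal/mol plus 18.1 kcal/mol gives -2.9 kcal/mol, 4.1 kcal/mol from the computed -7.0 kcal/mol: outside the count's margin of 2.0 kcal/mol. By the class's median, -21.0 kcal/mol plus 15.1 kcal/mol, the estimate for this step is -5.9 kcal/mol: a gap of 1.1 kcal/mol to the computed -7.0 kcal/mol, inside the class's margin of 1.4 kcal/mol; of the two the class's rule lands nearer; a step beyond the end of the class's range that lies nearer the median can still lie inside the class's margin, which is that range's longer side.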